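In the step as drawn, `CC[S:8]([CH2:6][CH3:7])=[N:1]C(=O)C(C)C>>[CH2:7]=[CH2:6].CC[S:8][NH:1]C(=O)C(C)C`, sulfur S8 carries two ethyl groups and a double bond to nitrogen N1, and N1 carries an isobutyryl group through its carbonyl carbon. As drawn, from left to right, this step is a syn elimination of a sulfilimine over five centres, the nitrogen taking the beta hydrogen, giving an alkene and a sulfenamide. The reactant, `CC[S:8]([CH2:6][CH3:7])=[N:1]C(=O)C(C)C`, is one open-chain molecule with no formal charges as drawn. One of its ethyl groups is the reacting one: its methylene carbon C6 is bonded to S8, and its methyl carbon C7 bears H7, one of three hydrogens on that carbon. N1 has two neighbours, S8 and the carbonyl carbon, and bears no hydrogen. Two bonds break, H7-C7 and C6-S8, and one forms, H7-N1; C7-C6, drawn single in the reactant, rises to a double bond. The sulfur-nitrogen bond is drawn double on the left and single on the right. New on the right are ethene, `[CH2:7]=[CH2:6]`, and the sulfenamide `CC[S:8][NH:1]C(=O)C(C)C`, in which N1 bears the former H7 and S8 has the other ethyl group as its one carbon neighbour. Barriers from the reactant at its lowest located minimum, in electronic energy, in the gas phase, on geometries optimised at B3LYP-D3(BJ)/def2-SVP. From B3LYP-D3(BJ)/def2-SVP to ωB97M-V/def2-TZVP this step's barrier goes from 24.9 kcal/mol to 35.9 kcal/mol: by +11.0 kcal/mol. The 95 steps of its class computed alike show +11.3 kcal/mol in the median for that change, eight of ten between +9.9 kcal/mol and +12.2 kcal/mol: this step lies inside that span. The barrier at ωB97M-V/def2-TZVP of a next step computed alike is estimated by its barrier at B3LYP-D3(BJ)/def2-SVP with the class's median added, give or take 1.4 kcal/mol: for eight of ten or more of the counted steps the allowance was enough. The bare distance between this step's two barriers is 11.0 kcal/mol; the sum comes to 36.2 kcal/mol with the median, 0.3 kcal/mol away: within the allowance. This step belongs to the 95 steps counted.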